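Let me write the step down before anything else: `C1(=O)[C@]2([OH:2])CC([C@H]3[C@]42[C@H](O[C@@]25CCC[C@]24[C@@H](C3)OC5=O)O1)(C)C.C1CCN(C1)c1cc[n+:5](cc1)[C:9](C(C)C)=O.O=C([O-:6])C(C)C>>C1[C@H]2C(C[C@@]3([O:2][C:9](C(C)C)=O)C(=O)O[C@H]4O[C@]56C(O[C@H]1[C@@]5([C@@]234)CCC6)=O)(C)C.[OH:6]C(=O)C(C)C.c1c[n:5]ccc1N1CCCC1`. The forecaster pictured the reactants in the gas phase as a tightly bound ion pair. The forecaster was shown the structures, the bonds that change, the method and the questions, and no number.

Now I follow its reasoning on the barrier. It reasoned that the pair should be strongly stabilised, so separating charge should be no main issue. It thought the carboxylate would have to give up some electrostatic contact. The forecaster argued that the pyrrolidino donor should make the pyridinium less electrophilic. It pictured O2 as a tertiary centre buried in a rigid cage. It thought the branched isobutyryl group would add to the difficulty. It reasoned that the adjacent lactone carbonyl should reduce the nucleophilicity of O2. All of this should raise the barrier above that of a simple alcohol. The forecaster expected base assistance and the ionic driving force to hold it down.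

Next, its reasoning on the proton. The forecaster reasoned that a carboxylate should be a much weaker base in the gas phase than an alkoxide. It expected that O2 would only need to take on alkoxide character as it bonds to C9. The forecaster expected the proton to be substantially shared at the saddle point. It reasoned that the forming bond at O2 should make that oxygen a poorer proton holder. It expected both H2-O6 and O2-H2 to be stretched, with H2 slightly nearer O6.

I commit to that reading and move on.

As drawn, the step is an acyl transfer from an acyl pyridinium ion to an alcohol, with a carboxylate taking the proton.

I need an energy now. Barriers count from the reactant-side minimum, as gas-phase electronic energy; at the start of the path the molecules form a single complex. Both geometries and energies were produced by a neural network potential, OrbMol v2. The potential imitates ωB97M-V/def2-TZVPD. The electronic energies were corrected by a small network taught on related steps at the potential's target DFT level.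

How high is the step? The calculation finds an 18.0 kcal/mol barrier. The blind forecast of 16.0 kcal/mol for the barrier ended up 2.0 kcal/mol too low. Next I note an energy of reaction of 3.5 kcal/mol, from one end of the path to the other, with the products still together as one complex. A single arrangement and conformer of the partners was followed, and a lower one is not ruled out.

I turn to the heavy atoms. The reactant has a C9-N5 distance of 1.47 Å at the reactant end. The transition state shows a C9-N5 length of 1.56 Å at the saddle point and an O2-C9 distance of 1.79 Å in the transition structure. The product has O2-C9 of length 1.37 Å at the path's end.

GFN2-xTB gave the Wiberg bond orders. At the saddle point I count O2-C9 with a bond order of 0.49 in the transition state and C9-N5 with a bond order of 0.77. For the proton I read H2-O6 with a bond order of 0.74 and O2-H2 with a bond order of 0.09.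

Now the proton's distances. The product has H2-O6 at 0.98 Å in the path's last minimum, and the saddle point has H2-O6 measuring 1.01 Å in the transition state. The guess of 1.17 Å for H2-O6 proved 0.16 Å too long. On the hydroxyl side, the reactant has O2-H2 measuring 1.02 Å in the path's first minimum, and the optimised saddle point has O2-H2 of length 1.62 Å at the saddle. The guess of 1.25 Å for O2-H2 turned out 0.37 Å too short. The electronic energies include no zero-point energy, and a hydrogen moves in this step. At the end of this path the pyridine has left the carbon; a shallow tetrahedral adduct on the way is not ruled out at the reference level.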